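`CCOc1cc[c:5](-[c:6]2[n:4][o:1][c:9](=O)[o:7]2)cc1`

Which bonds are new and which are gone between the two sides of this step? A para-ethoxyphenyl group sits on C6 of the heterocycle, attached through its ring carbon C5, and C9 of the same heterocycle carries an exocyclic carbonyl oxygen: `CCOc1cc[c:5](-[c:6]2[n:4][o:1][c:9](=O)[o:7]2)cc1>>CCOc1cc[c:5]([N:4]=[C:6]=[O:7])cc1.O=[C:9]=[O:1]`. The step drawn here, read from left to right, is a loss of carbon dioxide from a dioxazolone to an isocyanate (the Lossen type).

The left side is a single molecule, `CCOc1cc[c:5](-[c:6]2[n:4][o:1][c:9](=O)[o:7]2)cc1`, a five-membered dioxazolone ring joined by one bond to a six-membered benzene ring. The ethoxy group stands para to that bond and is the only substituent of the benzene ring besides the heterocycle. The right side holds two molecules, the aryl isocyanate `CCOc1cc[c:5]([N:4]=[C:6]=[O:7])cc1` and carbon dioxide `O=[C:9]=[O:1]`. Three bonds break and one forms. Inside the heterocycle N4-O1 and C9-O7 break, and no such ring stands on the right side. C5-C6, the bond between the benzene ring and the heterocycle, breaks too. C5-N4 is the new bond: on the right side the benzene ring carries nitrogen where on the left it carried carbon. C6-O7 rises to a double bond, and O1-C9 rises to a double bond. N4, C6 and O7 make up the isocyanate group of the right side. C9 and O1 make up carbon dioxide with the carbonyl oxygen of the left side. No hydrogen sits on N4, C6 or C9.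

A reaction energy here is the product side's energy less the reactant side's, taken between the separate, relaxed molecules of the two sides; energies, geometries and harmonic frequencies alike come from B3LYP-D3(BJ)/def2-SVP, gas phase; in this class one molecule becomes two. For this step the calculation gives a reaction energy of -39.6 kcal/mol in electronic energy and of -42.5 kcal/mol with zero-point energy: its correction is -2.9 kcal/mol. Every vibration keeps some energy even at absolute zero, its zero-point energy; where one molecule splits, some of its vibrations turn into translation and rotation of the two parts, which takes from the product side's zero-point energy. Over 8,144 computed steps of every class in which one molecule becomes two (up to 24 non-hydrogen atoms), the median correction is -3.8 kcal/mol, four in five from -5.0 kcal/mol to -2.4 kcal/mol; where no class is known, take 3.8 kcal/mol off the electronic reaction energy and keep a margin of 1.4 kcal/mol. In this class by itself 256 steps are counted: a median correction of -2.6 kcal/mol, with four in five from -2.8 kcal/mol to -2.5 kcal/mol; the step told here stands under that range. Knowing the class sharpens the estimate: take 2.6 kcal/mol off the electronic reaction energy of a further step to reach the one with zero-point energy, margin 0.2 kcal/mol, that range's farthest reach from its median; neither margin says how accurate a reaction energy is at this level: each measures the spread of the correction. On this step, by the count of molecules alone, -39.6 kcal/mol less 3.8 kcal/mol gives -43.4 kcal/mol, 0.9 kcal/mol from the computed -42.5 kcal/mol: inside the count's margin of 1.4 kcal/mol. By the class's median, -39.6 kcal/mol less 2.6 kcal/mol, the estimate for this step is -42.2 kcal/mol: a gap of 0.3 kcal/mol to the computed -42.5 kcal/mol, outside the class's margin of 0.2 kcal/mol; on this step the class's rule is the closer of the two.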